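The bonds to be made and broken are named by the labelled atoms of `[H]/N=[C:7](\C/[C:4](N)=[N:1]/[H])[CH:9]=O>>[H]/N=[C:7]1\C[C:4]1(N)[NH:1][CH:9]=O`. What changes in this step is this: a carbon-carbon bond forms, a carbon-nitrogen bond forms, a carbon-carbon bond breaks and a carbon-nitrogen double bond becomes a single bond; the class of this step holds steps that start from one molecule, taken from a public data set and computed anew, that share one pattern of such changes with it. Of a structure only the changing bonds, and which of them have an atom in common, decide on membership; 10 non-hydrogen atoms is the largest member's size. C4-C7 forms, C9-N1 forms, C7-C9 breaks, and C4-N1 drops to a single bond. The reactant is one open-chain molecule with one methylene carbon between C4 and C7. C4 is the carbon of an amidine unit: it bears an amino group and is double-bonded to N1, which carries one hydrogen. C7 is an imine carbon: it is double-bonded to a nitrogen that carries one hydrogen, and it also bears the formyl group, whose carbon is C9. The reacting atoms are C4, C7, C9 and N1, and at the saddle point they form a ring of four atoms. The product has a new ring of three carbons, made up of C4, C7 and the methylene carbon. C4 now bears the amino group and N1 as its two substituents outside that ring, N1 now bears the formyl group and one hydrogen, and C7 has the imine nitrogen as its one substituent outside the ring. Measured from the minimum at the reactant end of the path, the two barriers share one level, B3LYP-D3(BJ)/def2-SVP in the gas phase, which also gave geometries and harmonic frequencies; in this class one molecule passes through the saddle point. The zero-point energy is the vibrational energy left at absolute zero; the saddle point's share less the starting point's is added to the electronic barrier. A correction of -1.9 kcal/mol leads from this step's barrier of 69.2 kcal/mol in electronic energy to 67.3 kcal/mol with zero-point energy. In the 99 steps counted for this class the median correction is -2.4 kcal/mol, four in five from -3.3 kcal/mol to -1.5 kcal/mol; this step's correction lies inside that range. The rule to carry over: electronic barrier less 2.4 kcal/mol gives the barrier with zero-point energy, within 0.9 kcal/mol for at least four in five counted steps. Here: 69.2 kcal/mol less 2.4 kcal/mol leaves 66.8 kcal/mol, against 67.3 kcal/mol computed: 0.5 kcal/mol apart, inside the margin.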